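`C[CH:1]([OH:9])[O:5][C:2](=O)O`

Note for later: a small molecule, with every change on two carbons joined through one oxygen. C1 bears a methyl group, a hydrogen and two oxygens, the hydroxyl oxygen O9 and the bridging oxygen O5. C2, on the other side of O5, bears a carbonyl oxygen and a hydroxyl group of its own, so three oxygens sit on that carbon in the reactant. The reaction as drawn: `C[CH:1]([OH:9])[O:5][C:2](=O)O>>C[CH:1]=[O:5].O=[C:2](O)[OH:9]`. Steps of two public data sets, computed anew, with the same pattern of forming, breaking and order-changing bonds between the same elements make up its class. One molecule goes in and two come out, and nothing enters from outside. The labels pick out four atoms: C1, O5, C2 and O9. In the reactant O9 is bonded to C1 alone among these carbons, and O5 links C1 to C2. Now the bookkeeping. One bond forms, C2-O9. Two bonds break, C2-O5 and C1-O9. C1-O5, drawn single in the reactant, rises to a double bond. So O9 changes carbon and O5 gives up C2, all in the same step. At the saddle point the reacting atoms form a ring of four atoms, linked in the order C1, O5, C2, O9. The hydrogen on O9 stays on O9 in the drawing, and the hydroxyl hydrogen already on C2 stays where it is, so no hydrogen changes its atom here. The methyl group and the hydrogen on C1 are spectators as well. New in the products: C1 now bears O5 as a carbonyl oxygen, in acetaldehyde, `C[CH:1]=[O:5]`, and C2 now bears O9 as a second hydroxyl group, in carbonic acid, `O=[C:2](O)[OH:9]`. Electronic energies in the gas phase, barriers from the minimum at the reactant end of the path; both levels on geometries from B3LYP-D3(BJ)/def2-SVP. This step's barrier reads 57.0 kcal/mol at M06-2X/def2-TZVP and 53.8 kcal/mol at ωB97M-V/def2-TZVP, a move by -3.2 kcal/mol. Eight of ten of the 112 steps of its class computed alike show a move between -5.0 kcal/mol and -2.8 kcal/mol, with a median of -3.6 kcal/mol: this step lies inside that span. Add the class's median to a barrier at M06-2X/def2-TZVP: in eight of ten or more of these steps the sum lay within 1.4 kcal/mol of the barrier at ωB97M-V/def2-TZVP; on a next step of the class allow for as much. On this step itself 57.0 kcal/mol with the median added gives 53.4 kcal/mol, 0.4 kcal/mol from the 53.8 kcal/mol at ωB97M-V/def2-TZVP: within that allowance; with nothing added the two barriers lie 3.2 kcal/mol apart; this step is itself among the 112 steps counted.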